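Start with the groups on the reacting atoms, as you see them drawn here: `[CH3:4][OH:5].Fc1cc(F)cc([C:1](C(F)F)=[O:2])c1>>[CH2:4]=[O:5].Fc1cc(F)cc([C@@H:1](C(F)F)[OH:2])c1`. The step drawn here, read from left to right, is an uncatalysed transfer of two hydrogens from an alcohol to a carbonyl group.

Which molecule holds the two hydrogens? The one on the left, methanol: a single carbon, C4, joined to the oxygen O5. C4 bears three hydrogens, and H4 is the one among them that moves. O5 bears H5. You will find no other group anywhere in this molecule, so the neighbours of C4 are hydrogens and O5, and the neighbours of O5 are C4 and H5.

And the partner? It is a ketone. C1 carries a double bond to O2, and O2 bears nothing else. The two remaining bonds of C1 go to carbon groups. One is a difluoromethyl group, a carbon with two fluorines and one hydrogen. The other is a six-membered benzene ring, with a fluorine on each of the two positions meta to C1. So both neighbours of the carbonyl carbon carry fluorine, one directly and one on its ring.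

Now, which bonds change? Take H4 to begin with: H4-C4 breaks and H4-C1 forms, so this hydrogen passes from carbon to carbon. Then take H5: O5-H5 breaks and H5-O2 forms, so this one passes from oxygen to oxygen. You count two bonds formed and two broken. Between the heavy atoms nothing is made or cut, but two bond orders change: C4-O5 rises to a double bond, and C1-O2 drops to a single bond.

What is new on the right? Formaldehyde stands where methanol stood, and the ketone has become an alcohol. Its C1 now carries four different groups, which makes it a stereocentre, drawn in one configuration.

Counted from the separated molecules; in this class two molecules meet at the saddle point; all at B3LYP-D3(BJ)/def2-SVP, geometries and harmonic frequencies too, as ideal gases at 298.15 K and 1 atm each. A Gibbs free energy of activation adds to the electronic barrier the changes in zero-point energy, thermal enthalpy and, times minus the temperature, entropy. 21.2 kcal/mol in electronic energy, 30.2 kcal/mol in free energy: a correction of +9.0 kcal/mol. The entropy term alone comes to +12.9 kcal/mol: at the saddle point two molecules move as one unit, and free motion has turned into vibration. 91 reactions counted for the class: a median correction of +9.7 kcal/mol, four in five between +8.9 kcal/mol and +10.4 kcal/mol; here it lies inside that range. What to try on a further reaction of the class: add 9.7 kcal/mol, allow a margin of 0.8 kcal/mol; at least four cases in five stayed inside that. Here: 21.2 kcal/mol plus 9.7 kcal/mol makes 30.9 kcal/mol, against 30.2 kcal/mol computed: 0.7 kcal/mol apart, inside the margin.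

How often such an estimate holds was counted on some computed cases of the class; for further cases it may hold less often.

B3LYP-D3(BJ)/def2-SVP puts this step's electronic barrier too low: on the same geometries ωB97M-V/def2-TZVP gives 30.4 kcal/mol.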